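`CO[C:4]1=[C:7](F)[CH2:9][O:2][C:8](=O)[CH2:3]1`

Both reactions start from a six-membered ring with a methoxy group on one of its alkene carbons, and both end in carbon dioxide and a diene. The ring opens at two places: C3-C8 breaks and C9-O2 breaks, in the same step. Each of C3-C4, C7-C9 and O2-C8 rises to a double bond, and C4-C7 drops to a single bond. The methoxy group stays on C4 throughout.

One thing differs: the group on C7. It is fluoro in `CO[C:4]1=[C:7](F)[CH2:9][O:2][C:8](=O)[CH2:3]1` and propyl in `CCC[C:7]1=[C:4](OC)[CH2:3][C:8](=O)[O:2][CH2:9]1`. C7 neither gains nor loses a neighbour in the ring: its bonds to C4 and C9 change order. It stands next to C9, the atom that loses O2.

What does this exchange do to the barrier? At the transition state, how long is the bond from C9 to O2 in each member, and what charge does C9 carry? Where does each reaction end?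

The energies rest on one convention: barriers are counted from the reactant at its lowest located minimum; unless something else is named they are given in electronic energy, in the gas phase, at ωB97M-V/def2-TZVP//B3LYP-D3(BJ)/def2-SVP. The calculation finds that from the propyl member to the fluoro member the barrier in electronic energy above the reactant at its lowest located minimum at ωB97M-V/def2-TZVP//B3LYP-D3(BJ)/def2-SVP in the gas phase goes up by 3.3 kcal/mol, from 33.6 kcal/mol to 36.9 kcal/mol.

Now the two transition states, one bond at a time. Throughout, the charges are IAO charges and the bond orders are of Wiberg's kind, in the IAO basis, at B3LYP-D3(BJ)/def2-SVP. The group stands on C7, and C7 is bonded to C9. The bond to take up now is C9-O2. C9-O2 at the transition state of the fluoro member, 2.15 Å, is shorter than that bond at the transition state of the propyl member, 2.19 Å. C9 also carries a charge in each structure: the charge on C9 at the transition state of the propyl member, -0.11 e, is more positive than that at the transition state of the fluoro member, -0.15 e.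

The other breaking bond is C3-C8. Its two carbons and O2 give the second comparison: the two members are about the same in the C3-C8 distance, the charge on C3, the charge on O2 and the charge on C8, all at the transition state.

How do the two breaking bonds stand against each other within each member? At the transition state of the propyl member, C9-O2 is further along than C3-C8, and at the transition state of the fluoro member, C3-C8 is less advanced than C9-O2. And the place of the saddle point on the path? The transition state is central in both members.

The remaining question concerns the products: the reaction energy in electronic energy between the separate, relaxed molecules of the two sides at ωB97M-V/def2-TZVP//B3LYP-D3(BJ)/def2-SVP in the gas phase for the propyl member, -0.8 kcal/mol, is higher than that for the fluoro member, -5.7 kcal/mol.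

A second pair of barriers comes from the geometry calculations: the barrier in electronic energy above the reactant at its lowest located minimum at B3LYP-D3(BJ)/def2-SVP in the gas phase for the propyl member, 29.4 kcal/mol, is lower than that for the fluoro member, 33.3 kcal/mol.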